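How high is the barrier of this step? Before any energy, let us read the drawing together.

`COc1ccccc1[C@@H]1CCc2ccccc2[C:2]1=[O:7].[MnH:3]<-1<-2(<-[P:8](C(C)C)(CC[NH:6]2CC[P:5]1(C(C)C)C(C)C)C(C)C)(<-[C-]#[O+])<-[C-]#[O+]>>COc1ccccc1[C@@H]1CCc2ccccc2[C@@H:2]1[O-:7].[Mn+:3]<-1<-2(<-[C-]#[O+])(<-[C-]#[O+])<-[NH:6](CC[P:8]1(C(C)C)C(C)C)CC[P:5]2(C(C)C)C(C)C`

What happens here is the shift of a hydride from a pincer complex of manganese to a carbonyl group, as far as the ion pair. The ligands of Mn3 at the start include two carbon monoxide ligands and an amine pincer with two diisopropylphosphino arms. Both energies and geometries are those of OrbMol v2 (a neural network potential). Look first at the metal. Mn3 also carries H3, and N6 carries H6. Bridges of two carbons link N6 to P5 and to P8, and with Mn3 they close two five-membered chelate rings. Now look at the organic partner. It is a ketone, with C2 double-bonded to O7, in a six-membered ring fused to a benzene ring. The ring carbon bonded to C2 carries an ortho-methoxyphenyl group. As the drawing has it, C2-H3 forms while Mn3-H3 breaks. O7 ends with a negative charge and the metal complex with a positive one. C2 becomes a stereocentre, and the drawing gives it one fixed configuration.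

The drawing shows bonds alone, and it leaves some questions open. Which spin state does the complex keep? Do the partners begin apart? Does H3 leave Mn3 entirely, and what becomes of H6 and the two ions?

The complex was treated as a singlet at all three points. At the start the two drawn molecules lie together as a single complex. No bond lengths are given for the start and the end, as too few were checked.

Now take the geometry in turn. C2-H3 reads 1.57 Å at the transition state, while at the saddle point Mn3-H3 comes to 1.74 Å. At the saddle point O7-C2 measures 1.25 Å. O7···H6 is 2.04 Å at the saddle, and N6-H6 reads 1.02 Å at the transition state. Turn then to the pincer atoms on the metal. Mn3-N6 is 2.16 Å at the saddle, and Mn3-P8 stands at 2.28 Å in the transition structure. At the transition state Mn3-P5 reads 2.33 Å.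

The last form answers the remaining questions. The drawing omits it, but at the end H3 is still held by Mn3 as well. At the end H6 is still on N6 and holds O7, and the two ions lie together as a pair.

Here, finally, come the energies. OrbMol v2 imitates ωB97M-V/def2-TZVPD; a small network taught at this level on similar steps corrected the electronic energies. Electronic energies include no zero-point energy, and a hydrogen moves in this step. Barriers are counted from the starting form, in gas-phase electronic energy. The hydride crosses a 12.6 kcal/mol barrier. A single arrangement and conformer of the partners was followed, and a lower one may exist. Counted from the start, the final form is 10.8 kcal/mol higher, and the ion pair meets an activation barrier of 1.8 kcal/mol for the way back. One barrier of the step, forward or back, is near the error of the method.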